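What happens to this ketene when its ring closes, and how high is the barrier? Start with the drawing: `CC/[CH:1]=[CH:7]/[CH:4]=[CH:9]\[CH:8]=[C:5]=O>>CC[C@H:1]1[CH:7]=[CH:4][CH:9]=[CH:8][C:5]1=O`. The step drawn here, read from left to right, is a six-electron ring closure of a dienylketene to a cyclohexa-2,4-dienone. C1, one reacting end, carries an ethyl group and a hydrogen and is joined by a double bond to C7. C5, the other reacting end, is the ketene carbon: it carries the oxygen by a double bond and is joined by a second double bond to C8. The carbons C7, C4, C9 and C8 link the two ends, each with one hydrogen. C5-C1 forms. C7-C1 drops to a single bond, C4-C7 rises to a double bond, C9-C4 drops to a single bond, C8-C9 rises to a double bond and C5-C8 drops to a single bond. The product has a new six-membered ring, in which C1 is a stereocentre bearing the ethyl group and its hydrogen, and C5 is a ring carbonyl carbon. Geometries from B3LYP-D3(BJ)/def2-SVP; on them electronic energies in the gas phase, barriers from the reactant at its lowest located minimum. This step's barrier reads 12.9 kcal/mol at B3LYP/def2-SVP and 9.8 kcal/mol at B3LYP-D3(BJ)/def2-SVP, a move by -3.1 kcal/mol. Among the 115 steps of its class computed alike the median move is -2.0 kcal/mol; between -3.6 kcal/mol and -1.0 kcal/mol lie eight of ten: this step lies inside that span. For a next step of this class computed alike, add the class's median to its barrier at B3LYP/def2-SVP and allow 1.6 kcal/mol either way for the barrier at B3LYP-D3(BJ)/def2-SVP: in the class itself that held for eight of ten or more of the steps. Taken as it is, this step's barrier at B3LYP/def2-SVP misses the one at B3LYP-D3(BJ)/def2-SVP by 3.1 kcal/mol; with the median added the sum reads 10.9 kcal/mol and misses by 1.1 kcal/mol: within the allowance. The 115 steps counted include this step.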